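The question: how do the two partners in `COC(=O)[C:7]#[N+:8][N-:5]C.C[CH:2]=[O:3]>>COC(=O)[C:7]1=[N:8][N:5](C)[C@H:2](C)[O:3]1` become the ring drawn on the right, and how high is the barrier on the way?

Start at the reactant end of the path, with the structures as drawn. In `C[N-:5][N+:8]#[C:7]C(=O)OC`, C7 carries the ester group and is triply bonded to N8. N8 carries the formal positive charge and is bonded to N5, and N5 carries the formal negative charge and a methyl group. In `C[CH:2]=[O:3]`, C2 carries a methyl group and a hydrogen and is doubly bonded to O3. C7 and N5 are the two ends of the three-atom chain C7, N8, N5, and C2 and O3 are the two ends of the carbonyl group. As drawn, from left to right, this step is a 1,3-dipolar cycloaddition of a nitrile imine to a carbonyl group.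

The right side of the drawing shows what has to change. Two bonds form: C7-O3 and N5-C2. The drawn molecule `COC(=O)[C:7]1=[N:8][N:5](C)[C@H:2](C)[O:3]1` has a five-membered ring made of C7, N8, N5, C2 and O3. O3-C2 drops to a single bond. C7-N8, drawn triple on the left, is drawn double on the right. C2 is bonded to O3, N5, a methyl group and a hydrogen, and N8 carries no formal charge on the right.

That leaves three things open: where the transition state lies, how far the two forming bonds have come there, and how high the barrier is. Energies are given in electronic energy at B3LYP-D3(BJ)/def2-SVP in the gas phase, unless something else is named, and a barrier is counted from the complex of the two partners. The bond orders are of Wiberg's kind, in the IAO basis and the charges are IAO charges.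

Where does the transition state lie? The transition state lies at 43% of the stretch of the path in which the bonds change. How high does it stand? The calculation finds a barrier in electronic energy above the complex of the two partners at B3LYP-D3(BJ)/def2-SVP in the gas phase that comes to 13.2 kcal/mol. Beside it stands a barrier in electronic energy above the complex of the two partners at ωB97M-V/def2-TZVP//B3LYP-D3(BJ)/def2-SVP in the gas phase that comes to 14.8 kcal/mol. The pairs of atoms to look at there are C7 with O3 and N5 with C2: at 43% of the stretch of the path in which the bonds change the electronic energy at B3LYP-D3(BJ)/def2-SVP in the gas phase is 13.2 kcal/mol above the complex of the two partners, with C7-O3 at 2.08 Å (bond order 0.24), N5-C2 at 2.22 Å (0.26). How far have the two forming bonds come at the transition state? The two forming bonds have made 25% of their change in bond order at the transition state, on average: by that measure (under 40% early, over 60% late) it is early; where it lies on the way, in per cent of the stretch, is another measure.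

The path has a single stage. Then look again at C7-O3 and N5-C2: at 76% of the stretch of the path in which the bonds change the electronic energy at B3LYP-D3(BJ)/def2-SVP in the gas phase is 5.6 kcal/mol below the complex of the two partners, with C7-O3 at 1.62 Å (bond order 0.78), N5-C2 at 1.87 Å (0.68). At 76% of that stretch the path is not yet at its end: the energy there lies 36.8 kcal/mol above the minimum at the product end of the path. The step carries a -42.4 kcal/mol reaction energy in electronic energy between the minima at the two ends of the path at B3LYP-D3(BJ)/def2-SVP in the gas phase.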